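A: The forecaster could see the structures, the bonds that change, the level and the medium. It could see no number of the calculation. The step as drawn is `CC(C)(C)C[CH2:5][C:1](=O)[CH:2]=[N+:3]=[N-:6]>>CC(C)(C)C[CH2:5][CH:2]=[C:1]=O.[N:3]#[N:6]`.
B: What can be read off that drawing?
A: C1 is the carbonyl carbon, bonded to C5 of the chain and to C2. C2 carries the diazo group, with N3 bound to it and N6 at the end. C5-C2 forms, and C5-C1 and C2-N3 break. N3 and N6 leave as dinitrogen.
B: Name the step.
A: The step drawn here, read from left to right, is a Wolff rearrangement.
B: How did the forecaster think it through from there?
A: The forecaster reasoned that the nitrogen pair would leave C2 as the chain slid across from C1. It argued that C2 would become electron-poor and carbene-like on losing nitrogen. It reasoned that the chain would migrate with its bonding pair to fill that vacancy.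
B: And the height of the barrier?
A: The forecaster judged that a primary alkyl chain would stabilise positive charge poorly. It expected that chain to migrate with some reluctance, and it thought this would keep the barrier from being low.
B: Where would the transition state sit?
A: The forecaster expected the loss of dinitrogen to make the step strongly downhill and to pull the transition state toward the reactant side. It reasoned that the need to stretch the carbon-nitrogen bond would balance that pull. It concluded that the transition state would be central, with C5-C1 partly loosened and C5-C2 still long.
B: Now the calculation. How high is the climb?
A: Energies are given in electronic energy with zero-point energy at ωB97M-V/def2-TZVP//B3LYP-D3(BJ)/def2-SVP in the gas phase, unless something else is named, and a barrier is counted from the minimum at the reactant end of the path. Across the step the calculation places a -35.5 kcal/mol reaction energy in electronic energy with zero-point energy between the minima at the two ends of the path at ωB97M-V/def2-TZVP//B3LYP-D3(BJ)/def2-SVP in the gas phase. The climb comes out as a 30.0 kcal/mol barrier in electronic energy with zero-point energy above the minimum at the reactant end of the path at ωB97M-V/def2-TZVP//B3LYP-D3(BJ)/def2-SVP in the gas phase. The blind forecast of 27.0 kcal/mol for the barrier in electronic energy with zero-point energy above the minimum at the reactant end of the path at ωB97M-V/def2-TZVP//B3LYP-D3(BJ)/def2-SVP in the gas phase came out 3.0 kcal/mol too low.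
B: Is there a true saddle point on that path?
A: The computed structure has a single imaginary frequency of 280i cm-1, and the path has a single stage. Of the stretching of the three forming and breaking bonds in the imaginary mode, C2-N3 makes up 73%.
B: Take the bond to the chain.
A: The old bond opens with C5-C1 measuring 1.52 Å at the reactant end of the path. Next comes C5-C1 measuring 1.59 Å at the transition state. The forecast of 1.72 Å for C5-C1 came out 0.13 Å too long, which counts as a hit.
B: The new bond?
A: The optimised geometry has C5-C2 measuring 2.22 Å. The forecast of 2.05 Å for C5-C2 came out 0.17 Å too short. The path closes with C5-C2 measuring 1.51 Å at the product end of the path.
B: And the bond to nitrogen?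
A: It starts with C2-N3 measuring 1.31 Å at the reactant end of the path, then C2-N3 measuring 2.18 Å at the transition state.
B: How far has each bond come?
A: The bond orders are of Wiberg's kind, in the IAO basis and the charges are IAO charges, at B3LYP-D3(BJ)/def2-SVP. The two breaking bonds carry a bond order of 0.22 for C2-N3 at the transition state and a bond order of 0.81 for C5-C1, and the forming bond carries a bond order of 0.18 for C5-C2. C2-N3 has made 84% of its change in bond order, and C5-C1 has made 17% of its change in bond order. On the forming side, C5-C2 has made 17% of its change in bond order. The three forming and breaking bonds have made 39% of their change in bond order on average. The blind forecast that the transition state would be central does not hold: this is an early transition state.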